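`C[Si](C)(C)[CH:7]=[N+:3]=[N-:9].C/[CH:4]=[CH:5]\C=O`

Study notes, the diazo step. C7 carries the trimethylsilyl group and one hydrogen. It is double-bonded to N3, which bears the formal plus charge, and N3 is double-bonded to the terminal N9, which bears the formal minus charge. On the other partner, C5 carries the formyl group and C4 carries the methyl group, and these two groups stand cis across the C5-C4 double bond.

The reaction as drawn: `C[Si](C)(C)[CH:7]=[N+:3]=[N-:9].C/[CH:4]=[CH:5]\C=O>>C[Si](C)(C)[C@@H:7]1[N:3]=[N:9][C@H:4](C)[C@@H:5]1C=O`

The step drawn here, read from left to right, is a 1,3-dipolar cycloaddition of a diazo compound to an alkene.

Reading the drawing, two bonds form: C7-C5 and N9-C4. C7-N3 drops to a single bond, and so does C5-C4. The product ring has five atoms: C7, N3, N9, C4 and C5.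

The forecaster reasoned that C7 would be the nucleophilic end of the dipole. The trimethylsilyl group was thought to push electron density toward it. The aldehyde should make the enal the electron-poor partner. The natural pairing would put C7 on the carbon farthest from the carbonyl. Bonding C7 to C5 was expected to fight that polarization, so the barrier should sit noticeably above that of a matched enal addition. Two pi bonds becoming two sigma bonds should take the step downhill, and the cis methyl and formyl groups on the new ring should pull some of that back.

At the transition state the reacting atoms form a ring of five atoms, s-cis at the carbonyl group on C5.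

Convention for everything below: unless something else is named, barriers are counted from the separated molecules and given in electronic energy, in the gas phase, at ωB97M-V/def2-TZVP//B3LYP-D3(BJ)/def2-SVP.

The calculation finds a barrier of 14.7 kcal/mol above the separated molecules, in electronic energy at ωB97M-V/def2-TZVP//B3LYP-D3(BJ)/def2-SVP in the gas phase. On the height of this climb, the blind forecast of 16.0 kcal/mol for the barrier in electronic energy above the separated molecules at ωB97M-V/def2-TZVP//B3LYP-D3(BJ)/def2-SVP in the gas phase lies 1.3 kcal/mol over the calculated value and counts as a hit.

Now the other kinds of energy for the same saddle point. Zero-point energy is the vibrational energy a molecule keeps even in its lowest vibrational state. With that term in, the climb comes out as a barrier of 16.5 kcal/mol above the separated molecules, in electronic energy with zero-point energy at ωB97M-V/def2-TZVP//B3LYP-D3(BJ)/def2-SVP in the gas phase. Enthalpy comes next, at a barrier of 15.6 kcal/mol above the separated molecules, in enthalpy at ωB97M-V/def2-TZVP//B3LYP-D3(BJ)/def2-SVP in the gas phase. Free energy brings a barrier of 30.9 kcal/mol above the separated molecules, in free energy (harmonic, 1 atm) at ωB97M-V/def2-TZVP//B3LYP-D3(BJ)/def2-SVP in the gas phase. Low modes treated after Grimme bring a barrier of 30.9 kcal/mol above the separated molecules, in free energy (low modes after Grimme, 1 atm) at ωB97M-V/def2-TZVP//B3LYP-D3(BJ)/def2-SVP in the gas phase. The standard state is the last thing to vary, and the harmonic treatment comes to a barrier of 29.0 kcal/mol above the separated molecules, in free energy (harmonic, 1 M) at ωB97M-V/def2-TZVP//B3LYP-D3(BJ)/def2-SVP in the gas phase. Low modes after Grimme come to a barrier of 29.0 kcal/mol above the separated molecules, in free energy (low modes after Grimme, 1 M) at ωB97M-V/def2-TZVP//B3LYP-D3(BJ)/def2-SVP in the gas phase.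

Where the step leads. The path ends with a reaction energy that comes to -23.7 kcal/mol between the minima at the two ends of the path, in electronic energy at ωB97M-V/def2-TZVP//B3LYP-D3(BJ)/def2-SVP in the gas phase. The geometry level has a reaction energy that comes to -15.5 kcal/mol between the minima at the two ends of the path, in electronic energy at B3LYP-D3(BJ)/def2-SVP in the gas phase. The separated partners show a reaction energy that comes to -29.5 kcal/mol between the separate, relaxed molecules of the two sides, in electronic energy at ωB97M-V/def2-TZVP//B3LYP-D3(BJ)/def2-SVP in the gas phase. The blind forecast of -28.0 kcal/mol for the reaction energy in electronic energy between the separate, relaxed molecules of the two sides at ωB97M-V/def2-TZVP//B3LYP-D3(BJ)/def2-SVP in the gas phase lies 1.5 kcal/mol over the calculated value and counts as a hit.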